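Notes to self on the ring opening `C[C:5]1=[C:6](O)[CH:2](C)[CH2:9]1>>C[C:5](/[C:6](O)=[CH:2]/C)=[CH2:9]`. The forecaster could see the two drawn structures, the list of bonds that change, and the level and medium that were asked about. It could see no energy, no distance and no bond order from the calculation.

What the drawing alone says: the reactant `C[C:5]1=[C:6](O)[CH:2](C)[CH2:9]1` is a ring of four carbons, C5, C6, C2 and C9. C5 carries a methyl group, C6 carries the hydroxy group, C2 carries a methyl group and a hydrogen, and C9 is a methylene. The double bond of the ring lies between C5 and C6, and opposite it lies the ring bond between C2 and C9. In the product `[CH2:9]=[C:5](C)/[C:6](O)=[CH:2]/C` the ring is gone. C2-C9 breaks. C2-C6 rises to a double bond, C9-C5 rises to a double bond, and C6-C5 drops to a single bond. The outcome is an open chain with two double bonds next to each other and the hydroxy group still on C6.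

Now the forecast. The forecaster pictured a thermal ring opening in which the two saturated carbons turn in the same sense. It reasoned that the methyl group on C2 should weaken the breaking bond somewhat and steady the delocalised transition state, so that the barrier would come out under that of the unsubstituted ring. The forecaster thought that the hydroxy group on C6 would add some stabilisation as well. The forecaster argued that openings of this kind should be rather synchronous, so that the transition state would be central. The breaking bond was expected to be stretched accordingly.

Then the calculation, geometry to begin with. The calculation gives C2-C9 at 1.57 Å at the reactant end of the path and C2-C9 at 2.17 Å at the transition state. For reading the electronic side, the bond orders are of Wiberg's kind, in the IAO basis and the charges are IAO charges, at B3LYP-D3(BJ)/def2-SVP. The opening ring shows a bond order of 0.59 for C2-C9 at the transition state, and C2-C9 stands at 42% of its change in bond order. Around the rest of the four-atom ring the calculation gives a bond order of 1.29 for C2-C6, a bond order of 1.47 for C6-C5 and a bond order of 1.34 for C9-C5. On the two carbons that part, the calculation gives a charge of -0.11 e on C2 at the reactant end of the path and a charge of -0.23 e on C9. At the saddle point it gives a charge of -0.16 e on C2 at the transition state and a charge of -0.26 e on C9. As for the course of the path, the path runs in one stage.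

How high is the climb? The convention for the energies: the level is M06-2X/def2-TZVP//B3LYP-D3(BJ)/def2-SVP in the gas phase and the energies are given in electronic energy, unless something else is named; a barrier is counted from the minimum at the reactant end of the path. The calculation gives a barrier of 37.1 kcal/mol in electronic energy above the minimum at the reactant end of the path at M06-2X/def2-TZVP//B3LYP-D3(BJ)/def2-SVP in the gas phase. As a check across functionals, on this one geometry the barrier in electronic energy above the minimum at the reactant end of the path in the gas phase comes to 34.5 kcal/mol at B3LYP-D3(BJ)/def2-SVP, 37.2 kcal/mol at ωB97M-V/def2-TZVP and 37.1 kcal/mol at M06-2X/def2-TZVP. From ring to open chain the calculation gives a reaction energy of -5.6 kcal/mol in electronic energy between the minima at the two ends of the path at M06-2X/def2-TZVP//B3LYP-D3(BJ)/def2-SVP in the gas phase.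

Verdicts, item by item. On the stretched bond: the blind forecast of 2.12 Å for C2-C9 at the transition state came out 0.05 Å too short, which counts as a hit. On the place of the transition state along the path: the blind forecast that the transition state would be central holds: the transition state is central. On the barrier: the blind forecast of 32.0 kcal/mol for the barrier in electronic energy above the minimum at the reactant end of the path at M06-2X/def2-TZVP//B3LYP-D3(BJ)/def2-SVP in the gas phase came out 5.1 kcal/mol too low.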